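Both paths start from the same two molecules, `[CH:5]#[N+:9][CH2-:2]` and `CCO[CH:6]=[C:1](C)C`. One carries a chain of three atoms, C5, N9 and C2, with a positive formal charge on N9 and a negative formal charge on C2. The other carries an ethoxy group on C6 and two methyl groups on C1, and a double bond joins these two carbons. The two ends of the chain, C5 and C2, each take up one carbon of that double bond, C1-C6 drops to a single bond, and C5-N9 drops from a triple to a double bond. Each path closes a ring of five atoms, one of them nitrogen.

The fork lies in which end meets which carbon. Path 2 is drawn as `[CH:5]#[N+:9][CH2-:2].CCO[CH:6]=[C:1](C)C>>CCO[C@@H:6]1[CH2:2][N:9]=[CH:5][C:1]1(C)C`: C5-C1 and C2-C6 form. In its product, `CCO[C@@H]1CN=CC1(C)C`, the ring carbon with the two methyl groups stands beside the carbon of the carbon-nitrogen double bond. Path 1 is drawn as `[CH:5]#[N+:9][CH2-:2].CCO[CH:6]=[C:1](C)C>>CCO[C@@H:6]1[CH:5]=[N:9][CH2:2][C:1]1(C)C`: C5-C6 and C2-C1 form. In its product, `CCO[C@@H]1C=NCC1(C)C`, the ring carbon with the ethoxy group stands in that place. Three questions are open. How far has each new bond come at each transition state? How high is the barrier on each path? And in what do the two transition states differ?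

Path 2 comes first. C5 approaches the carbon with the two methyl groups, and C2 approaches the carbon with the ethoxy group. Which of these contacts is the shorter at the saddle point? In the optimised structure, C5-C1 at the transition state of path 2, 2.33 Å, is shorter than C2-C6, 2.50 Å. Progress along a forming bond is read from its bond order, and bond orders are Wiberg bond orders in the IAO basis, at B3LYP-D3(BJ)/def2-SVP. As for progress on this path, at the transition state of path 2, C5-C1 and C2-C6 are about equally far along.

Path 1 pairs the atoms the other way round: C5 approaches the carbon with the ethoxy group, and C2 approaches the carbon with the two methyl groups. Which contact is the shorter here? The computed structure has the answer: C2-C1 at the transition state of path 1, 2.28 Å, is shorter than C5-C6, 2.55 Å.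

The barriers come next. The level is ωB97M-V/def2-TZVP//B3LYP-D3(BJ)/def2-SVP in the gas phase, the energies are given in electronic energy and a barrier is counted from the separated molecules, unless something else is named. On these terms, from path 1 to path 2 the barrier in electronic energy above the separated molecules at ωB97M-V/def2-TZVP//B3LYP-D3(BJ)/def2-SVP in the gas phase goes up by 1.4 kcal/mol, from 12.2 kcal/mol to 13.6 kcal/mol. Between the two, path 1 is favoured over path 2, of the paths computed.

Where does each transition state stand on its path? In the calculation, the transition state is early in both paths. How far have the forming bonds come on each path? Here the mean share of their change in bond order that the two forming bonds have made at the transition state of path 1, 28%, and that at the transition state of path 2, 26%, are about the same. And how evenly do the two bonds of each pair form? For this question, the synchronicity at the transition state of path 1, 0.87, is smaller than that at the transition state of path 2, 0.98.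

The two products offer a further comparison: the reaction energy in electronic energy between the separate, relaxed molecules of the two sides at ωB97M-V/def2-TZVP//B3LYP-D3(BJ)/def2-SVP in the gas phase on path 1, -72.4 kcal/mol, and that on path 2, -73.1 kcal/mol, are about the same. With the method of the geometries alone, the barrier in electronic energy above the separated molecules at B3LYP-D3(BJ)/def2-SVP in the gas phase on path 1, 9.0 kcal/mol, is lower than that on path 2, 10.6 kcal/mol.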